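`CCC[NH2+:8][C@](C[C@](C)(O)CCOC(=O)c1ccc([C@@]2(C)CC(=O)CC2(C)C)cc1)(OC)[O-:7].c1cc[nH:2][c:3](=[O:9])c1`

Where do H2 and H8 stand at the transition state of the step below, and how high is its barrier?

The reaction as drawn is `CCC[NH2+:8][C@](C[C@](C)(O)CCOC(=O)c1ccc([C@@]2(C)CC(=O)CC2(C)C)cc1)(OC)[O-:7].c1cc[nH:2][c:3](=[O:9])c1>>CCC[NH:8][C@](C[C@](C)(O)CCOC(=O)c1ccc([C@@]2(C)CC(=O)CC2(C)C)cc1)(OC)[OH:7].c1cc[n:2][c:3]([OH:9])c1`.

In kind, the step is a proton relay through 2-pyridone that turns a zwitterionic tetrahedral adduct into the neutral one.

The answer begins with the structures. In the substrate, N8 bears a propyl group and a positive formal charge, and O7 bears a negative formal charge; both sit on one tetrahedral carbon, which also carries a methoxy group and a methylene group. In the pyridone, H2 sits on the ring nitrogen N2, and the neighbouring C3 carries O9 as a carbonyl oxygen. Two bonds form, O7-H2 and H8-O9, and two break, N8-H8 and N2-H2. O9-C3 falls to a single bond. The products are neutral: the former H2 sits on O7 and the former H8 on O9, and the ring is a pyridine bearing a hydroxyl group at C3.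

Each hydrogen has two partners, the atom that holds it in the reactants and the atom that holds it in the products. Which of the two is nearer at the saddle point?

The two bonds that break measure an N2-H2 distance of 1.05 Å at the path's start and an N8-H8 distance of 1.05 Å at the path's reactant end. Around H2 the computation finds O7-H2 measuring 1.16 Å in the transition structure beside N2-H2 at 1.34 Å in the transition structure. Around H8 it finds N8-H8 measuring 1.11 Å at the transition state beside H8-O9 measuring 1.46 Å at the transition state. The two new bonds measure an O7-H2 distance of 0.99 Å at the product end and an H8-O9 distance of 1.00 Å at the end of the path.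

GFN2-xTB gave the Wiberg bond orders. How far has each bond changed at the saddle point? H2 is held by O7-H2 with a bond order of 0.50 in the transition state and N2-H2 with a bond order of 0.37. H8 is held by N8-H8 with a bond order of 0.67 and H8-O9 with a bond order of 0.21. And what of O9-C3, drawn as a double bond in the pyridone? The ring carbon and its oxygen show O9-C3 with a bond order of 1.36.

How high, then, is the climb to this saddle point?

Both geometries and energies stem from a neural network potential named OrbMol v2. As for the energies, values are gas-phase free energy (298 K, 1 atm, low modes after Grimme), counted from the minimum at the start of the path, if nothing else is said; in that minimum the molecules form one complex. The step has a barrier of 1.5 kcal/mol. It closes with a -2.9 kcal/mol reaction energy, from start to end of the path, the products staying together as one complex. The path was traced from a single starting conformer. The potential imitates ωB97M-V with def2-TZVPD. To agree with DFT on steps of this kind, the energy of the saddle point was lowered by three tenths of a kcal/mol.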